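`C=[C:3]([CH:8]=O)/[C:5](N)=[C:1](\C)N`

Let us put the bonds on the board. C1-C8 forms and C3-C8 breaks. That is what turns `C=[C:3]([CH:8]=O)/[C:5](N)=[C:1](\C)N` into `C=[C:3]=[C:5](N)[C:1](C)(N)[CH:8]=O`. In words: the formyl group, whose carbon is C8, leaves C3 and arrives at C1. C5 stands between these two carbons and carries an amino group on both sides of the arrow. C1 carries a methyl group and an amino group; in the product it has four single bonds, the new one going to the formyl carbon. The C5-C1 bond drops to a single bond, and the C5-C3 bond rises to a double bond. C3 keeps its double bond to the terminal methylene carbon, so in the product C3 holds two double bonds in a row.

At the saddle point we draw C8 between its old partner and its new one. With C5 as the bridge, the reacting atoms C1, C5, C3 and C8 form a ring of four atoms there.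

Now the questions. How high is the climb for moving a formyl group across this bridge? And how much does that number move when we keep the saddle point and the minima on both sides as optimised and only change the level of the energy? We write down our convention: the level is B3LYP-D3(BJ)/def2-SVP in the gas phase and the energies are given in electronic energy, unless something else is named; a barrier is counted from the minimum at the reactant end of the path.

We start with the geometry's own level, where the calculation gives a barrier of 50.9 kcal/mol in electronic energy above the minimum at the reactant end of the path at B3LYP-D3(BJ)/def2-SVP in the gas phase. For the product end of the path the calculation gives an 18.5 kcal/mol reaction energy in electronic energy between the minima at the two ends of the path at B3LYP-D3(BJ)/def2-SVP in the gas phase.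

Next we take the second name on the board, the one closest in spelling to our starting point. Here the calculation gives a barrier of 50.8 kcal/mol in electronic energy above the minimum at the reactant end of the path at B3LYP/def2-SVP//B3LYP-D3(BJ)/def2-SVP in the gas phase. Set against our starting number, in electronic energy in the gas phase, the change from B3LYP-D3(BJ)/def2-SVP to B3LYP/def2-SVP//B3LYP-D3(BJ)/def2-SVP moves the barrier, counted from the minimum at the reactant end of the path, by 0.1 kcal/mol, which counts as about the same. For the two ends of the path the calculation gives an 18.5 kcal/mol reaction energy in electronic energy between the minima at the two ends of the path at B3LYP/def2-SVP//B3LYP-D3(BJ)/def2-SVP in the gas phase.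

The third name on the board changes in both of its parts. What comes of the step there? The calculation gives a barrier of 48.9 kcal/mol in electronic energy above the minimum at the reactant end of the path at ωB97M-V/def2-TZVP//B3LYP-D3(BJ)/def2-SVP in the gas phase. The same single points give a 16.3 kcal/mol reaction energy in electronic energy between the minima at the two ends of the path at ωB97M-V/def2-TZVP//B3LYP-D3(BJ)/def2-SVP in the gas phase. As for the shift against the geometry's own level, in electronic energy in the gas phase, the change from B3LYP-D3(BJ)/def2-SVP to ωB97M-V/def2-TZVP//B3LYP-D3(BJ)/def2-SVP lowers the barrier, counted from the minimum at the reactant end of the path, by 2.0 kcal/mol.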